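`CC(=O)[C:7](C)=[N+:6]=[N-:4].CC/[CH:1]=[N:9]/C`

Start with the ring of five atoms in which the bonds change: C7, N6, N4, N9 and C1, closing back from C1 to C7. Keep the drawing in front of you: `CC(=O)[C:7](C)=[N+:6]=[N-:4].CC/[CH:1]=[N:9]/C>>CC[C@@H:1]1[C@:7](C)(C(C)=O)[N:6]=[N:4][N:9]1C`. The step drawn here, read from left to right, is a 1,3-dipolar cycloaddition of a diazo compound to an imine. Partner A is `CC(=O)[C:7](C)=[N+:6]=[N-:4]`, which bears N4, N6 and C7, and partner B is `CC/[CH:1]=[N:9]/C`, which bears C1 and N9.

Now read the drawing with me. What has to form? C7-C1 forms between two carbons, and N4-N9 forms between the end nitrogen of the diazo group and the imine nitrogen. What else changes? C7-N6 drops to a single bond, and so does C1-N9. N6-N4 is drawn double on both sides, so the drawing alone leaves that bond open.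

Which groups sit on the reacting atoms? C7 carries a methyl group and an acetyl group. C1 carries an ethyl group and one hydrogen, and N9 carries a methyl group. Carry these questions along: how far have the two new bonds come at the saddle point, which partner gives electrons to the other, and what does it cost to bend the partners into shape?

By bond order is meant the Wiberg bond order in the IAO basis, by charge the IAO charge, at B3LYP-D3(BJ)/def2-SVP. Take the geometry: the saddle point shows C7-C1 at 2.10 Å and N4-N9 at 2.05 Å at the transition state. In the finished ring the same two bonds stand at C7-C1 at 1.56 Å at the product end of the path and N4-N9 at 1.36 Å. In terms of bond order, C7-C1 stands at 48% of its change in bond order at the transition state, and N4-N9 stands at 34% of its change in bond order. The pair has a synchronicity of 0.84 at the transition state. What of the three bonds already present among the ring atoms? The calculation has a bond order of 1.11 for C7-N6 at the transition state, a bond order of 1.45 for C1-N9 and a bond order of 2.28 for N6-N4. Where does that put this point on the path? The saddle point is central, and the path runs in one stage.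

Which partner gives electrons? Follow the charge: partner A has given up 0.08 e of charge at the transition state, and partner B has taken up 0.08 e of charge at the transition state. Turn to the frontier orbitals: the gap from the HOMO of partner A to the LUMO of partner B at B3LYP-D3(BJ)/def2-SVP, 6.5 eV, is larger than the gap from the HOMO of partner B to the LUMO of partner A at B3LYP-D3(BJ)/def2-SVP, 4.7 eV.

Only now ask how high the climb is. Here the level is ωB97M-V/def2-TZVP//B3LYP-D3(BJ)/def2-SVP in the gas phase, energies are told in electronic energy and a barrier is measured from the complex of the two partners, save where something else is named. For this step the calculation gives a barrier that comes to 29.3 kcal/mol in electronic energy above the complex of the two partners at ωB97M-V/def2-TZVP//B3LYP-D3(BJ)/def2-SVP in the gas phase. And where does the step end? It ends with a reaction energy that comes to -15.5 kcal/mol in electronic energy between the minima at the two ends of the path at ωB97M-V/def2-TZVP//B3LYP-D3(BJ)/def2-SVP in the gas phase.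

What does it cost to bend each partner into shape, and what do the bent partners give back? The 29.8 kcal/mol of electronic energy to distort partner A, the 14.8 kcal/mol of electronic energy to distort partner B and the electronic interaction energy of -23.0 kcal/mol between them add up to the barrier of 21.6 kcal/mol in electronic energy above the separated molecules at B3LYP-D3(BJ)/def2-SVP in the gas phase.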